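`[CH3:4][OH:8].Fc1cccc(C[CH:7]=[O:3])c1>>[CH2:4]=[O:8].Fc1cccc(C[CH2:7][OH:3])c1`

`[CH3:4][OH:8].FC[CH:7]=[O:3]>>[CH2:4]=[O:8].FC[CH2:7][OH:3]`

As drawn, from left to right, either reaction is an uncatalysed transfer of two hydrogens from an alcohol to a carbonyl group.

In both members the alcohol is methanol, with C4 as its carbon and O8 as its oxygen; H4 sits on C4 and H8 on O8. In both members the carbonyl partner is an aldehyde, with C7 as the carbonyl carbon and O3 as the carbonyl oxygen, and C7 is bonded to a methylene carbon. The changes at the reacting atoms are common to the two members. H4-C4 breaks and H4-C7 forms, which carries H4 from carbon to carbon. O8-H8 breaks and H8-O3 forms, which carries H8 from oxygen to oxygen. C4-O8 rises to a double bond and C7-O3 drops to a single bond. One product of each member is formaldehyde, built from C4 and O8. The other is a primary alcohol in which C7 bears the former H4 and O3 bears the former H8. The members differ in what the methylene carbon next to C7 carries. In the 3-fluorophenyl member it carries a benzene ring, with a fluorine atom two ring bonds away from the carbon attached to the methylene. In the fluoro member it carries a fluorine atom directly. The changed group stands on no reacting atom, but on the carbon next to C7.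

The two barriers have one kind of zero: the separated molecules; gaps of 1.0 kcal/mol or less are left uncalled; every barrier below is an electronic energy in the gas phase; no structure is optimised anew for either level: the geometries are those of B3LYP-D3(BJ)/def2-SVP.

At B3LYP/def2-SVP the calculation gives 25.2 kcal/mol for the 3-fluorophenyl member and 22.9 kcal/mol for the fluoro member: the fluoro member has the lower one, by 2.3 kcal/mol.

The barriers at B3LYP-D3(BJ)/def2-SVP are 21.0 kcal/mol for the 3-fluorophenyl member and 19.6 kcal/mol for the fluoro member; between the two lies a gap of 1.4 kcal/mol, the fluoro member being the lower.

The barriers move by -4.2 kcal/mol for the 3-fluorophenyl member and by -3.3 kcal/mol for the fluoro member between B3LYP/def2-SVP and B3LYP-D3(BJ)/def2-SVP; the gap, the fluoro member's barrier less the 3-fluorophenyl member's, goes from -2.3 kcal/mol to -1.4 kcal/mol: a move of 0.9 kcal/mol.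

Among 250 counted pairs that 226 reactions of the class form, the sizes of the moves have these medians: 5.2 kcal/mol for a barrier, 0.6 kcal/mol for a gap; for eight of ten gaps the move is 1.2 kcal/mol or less; counted over the 144 pairs whose gap is called at B3LYP/def2-SVP: the same order at B3LYP-D3(BJ)/def2-SVP in 111, the other order in none, too close to call in 33; this pair is among those counted.

Where a further pair of the class comes in, carry the gap over from B3LYP/def2-SVP to B3LYP-D3(BJ)/def2-SVP unchanged and allow 1.2 kcal/mol, which covers eight cases of ten; the barriers themselves move at least twice as far: 5.2 kcal/mol in the median against 0.6 kcal/mol; these numbers are on the change of level alone, not on how true either level is.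

This pair's own move of the gap, 0.9 kcal/mol, lies within the 1.2 kcal/mol of eight in ten; the pair's order holds: the fluoro member has the lower barrier at B3LYP/def2-SVP and at B3LYP-D3(BJ)/def2-SVP.

How often such an estimate holds was counted on some computed cases of the class; for further cases it may hold less often.

Outside that comparison, on the same geometries, the more reliable ωB97M-V/def2-TZVP gives barriers of 29.7 kcal/mol for the 3-fluorophenyl member and 29.0 kcal/mol for the fluoro member.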